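In `FC(F)(F)[C:5]1=[C:4](c2cccnc2)[CH2:8][C:9](=[O:7])[CH2:2]1>>[O+:7]#[C-:9].FC(F)(F)[C:5]([C:4](c1cccnc1)=[CH2:8])=[CH2:2]` two bonds have to break, C8-C9 and C2-C9, and no pair of atoms that is unbonded on the left is bonded on the right. As drawn, from left to right, this step is a cheletropic loss of carbon monoxide from a cyclic ketone to a diene. The reactant, `[O:7]=[C:9]1[CH2:8][C:4](c2cccnc2)=[C:5](C(F)(F)F)[CH2:2]1`, is a five-membered ring of carbon atoms that contains a ketone group and one ring double bond. C9 is the carbonyl carbon and carries O7, while C8 and C2 are methylene carbons with two hydrogens each. C4-C5 is the ring double bond. C4 bears a pyridyl group, attached through a ring carbon meta to the pyridine nitrogen, and C5 bears a trifluoromethyl group. Two molecules stand on the product side. One is carbon monoxide, `[C-:9]#[O+:7]`, made up of C9 and O7, with a formal negative charge on C9 and a formal positive charge on O7. The other is the diene `[CH2:8]=[C:4]([C:5](=[CH2:2])C(F)(F)F)c1cccnc1`, an open chain of four carbons, C8, C4, C5 and C2 in that order. C8-C4 rises to a double bond and C5-C2 rises to a double bond, which leaves C8 and C2 as the two terminal methylene carbons of the chain. C4-C5 drops to a single bond, the link between the two new double bonds. The carbon-oxygen bond C9-O7 is drawn double in the ketone and triple in carbon monoxide. The class is one in which one molecule becomes two; both reaction energies are taken between the separate, relaxed molecules of the two sides, the reactant side's energy being taken off the product side's; a single level serves throughout, B3LYP-D3(BJ)/def2-SVP in the gas phase, for geometries and harmonic frequencies too; each species counts as an ideal gas at 1 atm, 298.15 K. This step has an electronic reaction energy of 32.1 kcal/mol; in free energy it stands at 17.5 kcal/mol: a correction of -14.6 kcal/mol. One molecule ends as two, so vibration has turned into free motion: the entropy term alone comes to -12.2 kcal/mol; the rest of the correction, -2.4 kcal/mol, is zero-point energy and thermal enthalpy. Class aside, over 8,144 computed steps in which one molecule becomes two, none larger than 24 non-hydrogen atoms, the median correction is -15.1 kcal/mol, four in five from -17.1 kcal/mol to -13.3 kcal/mol; without a class to go by, the estimate is the electronic reaction energy less 15.1 kcal/mol, give or take 2.0 kcal/mol. The margin is too narrow for some kinds of splitting, though, which take off about 18 kcal/mol. Among 454 counted steps of this class the median correction is -14.8 kcal/mol; -15.3 kcal/mol to -14.1 kcal/mol holds four in five; this step's own correction lies inside that range. For a further step of the class: take 14.8 kcal/mol off its electronic reaction energy to obtain the one in free energy; margin 0.7 kcal/mol, that range's farthest reach from its median; a margin here is on the correction alone, not on the reaction energy's own accuracy. The coarser rule, worked on this step, gives 17.0 kcal/mol where the calculation has 17.5 kcal/mol: 0.5 kcal/mol apart, inside the coarser rule's margin of 2.0 kcal/mol. With the class's median instead, 32.1 kcal/mol less 14.8 kcal/mol makes 17.3 kcal/mol, 0.2 kcal/mol away from the computed 17.5 kcal/mol, inside the class's margin of 0.7 kcal/mol; of the two the class's rule lands nearer. On the same geometries the more reliable ωB97M-V/def2-TZVP gives this step an electronic reaction energy of +25.6 kcal/mol.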